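How close do the two carbons of the new bond stand at the transition state?

The step as drawn is `c1cc2c(c(c(co2)/C=N/c2c([c:9]c(Cl)cc2)OC[CH:2]=[CH2:1])=O)cc1Br>>c12c(c(/C=N/c3c4OC[CH:2][CH2:1][c:9]4c(cc3)Cl)coc1ccc(Br)c2)=O`. The step is an attack of an aryl radical on an allyl group that makes a six-membered ring.

Which bonds change? C9 is the ring carbon that carries neither hydrogen nor substituent, and it lies between the carbon bearing chlorine and the carbon bearing the ether oxygen of the allyl group. C1 is the terminal methylene of the allyl group, and C2 is its neighbour. The bond C1-C9 forms, and C1-C2 becomes a single bond. In the product C2 carries the radical centre.

What does the closure build? The new ring has six members: two carbons of the benzene ring, the ether oxygen and the three carbons of the former allyl group. The imine on the neighbouring ring position and the bromine-bearing ring system lie outside this ring.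

What are the two bond lengths at the saddle point? The computed structure shows C1-C9 measuring 2.34 Å in the transition structure, beside C1-C2 of length 1.34 Å at the saddle point.

How do these compare with the drawn structures on either side? The double bond of the reactant comes with C1-C2 at 1.32 Å at the path's reactant end. The closed ring has C1-C2 at 1.48 Å at the end of the path, and C1-C9 measuring 1.51 Å in the path's last minimum.

How high is the step, and where does it finish? For the energies, barriers count from the starting minimum, in gas-phase free energy (298 K, 1 atm, low modes after Grimme). The source of the energies and geometries is OrbMol v2 (a neural network potential). The ring closure has a barrier that comes to 6.4 kcal/mol. For the whole step the calculation reaches a reaction energy that comes to -39.2 kcal/mol between the path's two minima. The barrier rests on a single initial conformer. The potential approximates ωB97M-V/def2-TZVPD.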